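I start with the two drawn changes in `CN(C)C(=O)c1cc[c:3]([O:5][C:8](C)=[S:4])cc1>>CN(C)C(=O)c1cc[c:3]([S:4][C:8](C)=[O:5])cc1`: C3-S4 forms and C3-O5 breaks. The rest I read off the drawing. C8 carries its methyl group on both sides. O5-C8 rises to a double bond. C8-S4 drops to a single bond. O5 and S4 both stay on C8, so the aryl group travels from one of these two atoms to the other. C3 belongs to the six-membered ring and stays in that ring on both sides. The dimethylamide group sits on the ring carbon para to C3, and I see none of its bonds change in the drawing. The step drawn here, read from left to right, is a 1,3 shift of an aryl group from oxygen to sulfur in O-aryl thiono compounds.

I commit to one set of structures. The saddle point and the minima on both sides were optimised at B3LYP-D3(BJ)/def2-SVP, and every other level I use is a single point on those geometries. Three questions stay open. How high is the saddle point? What energy separates reactant and product? How far does each number differ from level to level? I take them in that order.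

Here the level is B3LYP-D3(BJ)/def2-SVP in the gas phase, energies are told in electronic energy and a barrier is measured from the reactant at its lowest located minimum, save where something else is named. For the climb to the saddle point, the calculation has a 40.8 kcal/mol barrier above the reactant at its lowest located minimum, in electronic energy at B3LYP-D3(BJ)/def2-SVP in the gas phase. Next comes a 41.2 kcal/mol barrier above the reactant at its lowest located minimum, in electronic energy at B3LYP/def2-SVP//B3LYP-D3(BJ)/def2-SVP in the gas phase. The third level brings a 39.5 kcal/mol barrier above the reactant at its lowest located minimum, in electronic energy at PBE0-D3(BJ)/def2-TZVP//B3LYP-D3(BJ)/def2-SVP in the gas phase.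

Now I go to the far end of the path, where the product stands. I keep the same sequence of levels. The computed energies open with a reaction energy of -11.4 kcal/mol between the reactant and the product, each at its lowest located minimum, in electronic energy at B3LYP-D3(BJ)/def2-SVP in the gas phase. Next I have a reaction energy of -10.9 kcal/mol between the reactant and the product, each at its lowest located minimum, in electronic energy at B3LYP/def2-SVP//B3LYP-D3(BJ)/def2-SVP in the gas phase. I close this count with a reaction energy of -13.7 kcal/mol between the reactant and the product, each at its lowest located minimum, in electronic energy at PBE0-D3(BJ)/def2-TZVP//B3LYP-D3(BJ)/def2-SVP in the gas phase.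

That leaves the third question, and I return to the barrier for it. I begin with the dispersion term. At B3LYP-D3(BJ)/def2-SVP, in electronic energy, the D3(BJ) dispersion term moves the barrier, counted from the reactant at its lowest located minimum, by 0.4 kcal/mol: the two values count as about the same. One level remains. Set against B3LYP-D3(BJ)/def2-SVP, PBE0-D3(BJ)/def2-TZVP//B3LYP-D3(BJ)/def2-SVP lowers the barrier, counted from the reactant at its lowest located minimum, by 1.3 kcal/mol; both barriers are in electronic energy in the gas phase.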